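`C[c:4]1[n:9][n:8](-c2c(F)c(F)c(F)c(F)c2F)[c:3](=O)[o:2]1>>C[C:4]#[N+:9][N-:8]c1c(F)c(F)c(F)c(F)c1F.O=[C:3]=[O:2]`

`COC(=O)C[n:8]1[n:9][c:4](C)[o:2][c:3]1=O>>COC(=O)C[N-:8][N+:9]#[C:4]C.O=[C:3]=[O:2]`

Read from left to right, both reactions drawn here are of one class: each is a loss of carbon dioxide from a 1,3,4-oxadiazol-2(3H)-one to a nitrile imine.

One thing differs between the two starting materials: the group on N8. In the pentafluorophenyl member, N8 is bonded straight to a carbon of a benzene ring whose other five carbons each carry a fluorine. In the (methoxycarbonyl)methyl member, N8 is bonded to a methylene carbon, and that carbon carries a methyl ester. The rest of the drawing is common to both reactions.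

Each starting material is a five-membered ring holding one oxygen, two nitrogens and two carbons. Going round the ring, O2 is bonded to C3 and C4. C3 carries a carbonyl oxygen outside the ring and is bonded to N8. N8 is bonded to N9, and N9 is double-bonded to C4, which carries a methyl group.

Two bonds break, C4-O2 and N8-C3, and no new bond joins separate atoms. The changed group therefore stands directly on a reacting atom, N8 being one end of the N8-C3 bond. The ring comes apart into two molecules. C3-O2 rises to a double bond, and C3 leaves with both its oxygens as carbon dioxide. The other product is the nitrile imine, with C4 triple-bonded to N9. N9 bears a positive charge, and N8 bears a negative charge and keeps its group.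

One set of geometries, from B3LYP-D3(BJ)/def2-SVP, serves both kinds of energy, and the harmonic frequencies come from there too; two barriers that lie 1.0 kcal/mol or less apart count as too close to call; both members' barriers are counted from the reactant at its lowest located minimum; the level and the medium stay the same throughout: B3LYP-D3(BJ)/def2-SVP, in the gas phase; a free energy here means 298.15 K and an ideal gas at 1 atm for every molecule.

The barriers in electronic energy are 50.9 kcal/mol for the pentafluorophenyl member and 53.3 kcal/mol for the (methoxycarbonyl)methyl member; the pentafluorophenyl member's is the lower by 2.4 kcal/mol.

The pentafluorophenyl member comes to a barrier of 46.2 kcal/mol in free energy, the (methoxycarbonyl)methyl member to one of 48.6 kcal/mol, a gap of 2.4 kcal/mol with the pentafluorophenyl member as the lower.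

Going from electronic energy to free energy, the barrier of the pentafluorophenyl member moves by -4.7 kcal/mol, that of the (methoxycarbonyl)methyl member by -4.7 kcal/mol; the gap, the (methoxycarbonyl)methyl member's barrier less the pentafluorophenyl member's, stays at +2.4 kcal/mol: unchanged to the tenth.

Among 86 counted pairs that 41 reactions of the class form, 5.6 kcal/mol is the median size of a barrier's move and 0.5 kcal/mol that of a gap's; eight of ten gaps move by 1.2 kcal/mol or less; 29 of the pairs have a gap that is called in electronic energy: in free energy the order is kept in 28 of these, turned round in none and too close to call in 1; the count takes in this pair too.

Where a further pair of the class comes in, the gap in electronic energy carries over to free energy as it is, within 1.2 kcal/mol in eight cases of ten; a single barrier is another matter: its median move, 5.6 kcal/mol, is at least twice the gap's, 0.5 kcal/mol; these numbers are on the change of the kind of energy alone, not on how true the harmonic treatment is.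

Worked on this pair: a move of 0.0 kcal/mol, within the allowance of 1.2 kcal/mol; the order of the two holds, with the pentafluorophenyl member the lower in electronic energy as in free energy.

How often such an estimate holds was counted on some computed cases of the class; for further cases it may hold less often.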